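Which bonds have to be made and which broken in `C[N+:6](=[CH2:10])[C-:8](C#N)[CH:9]=[C:4](C)[CH3:5]>>C[N:6]([CH3:10])/[C:8](C#N)=[CH:9]\[C:4](C)=[CH2:5]`? You make H5-C10 and you break H5-C5. The step drawn here, read from left to right, is a [1,6] shift of hydrogen from a methyl group, cis to the dipole on the far carbon of the vinyl group, to the methylene end of a vinyl azomethine ylide, giving an N-methyl-1-aminodiene.

Take the left side. `[CH2:10]=[N+:6](C)[C-:8](C#N)[CH:9]=[C:4](C)[CH3:5]` is the vinyl azomethine ylide, and you can read its formal charges straight off the drawing: plus on N6, minus on C8. What sits at the reacting atoms? C10 is a methylene end carrying two hydrogens, doubly bound to N6. C5 is a methyl carbon with three hydrogens, H5 among them, and its neighbour C4 carries a second methyl group. The cyano group stands on C8.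

Now the right side. `[CH2:5]=[C:4](C)/[CH:9]=[C:8](/C#N)[N:6](C)[CH3:10]` is the aminodiene, and it carries no formal charge. With H5 on it, C10 is a methyl group on N6, and C5 is a methylene end with two hydrogens. What becomes of the bonds in between? N6-C10 drops to a single bond and C5-C4 rises to a double bond. C9-C8 rises to a double bond, and C4-C9 drops to a single bond.

Each reaction energy is the difference between the reactant and the product, each at its lowest located minimum: what the product side has, less what the reactant side has; throughout this class one molecule becomes another; a single level serves throughout, B3LYP-D3(BJ)/def2-SVP in the gas phase, for geometries and harmonic frequencies too. This step has an electronic reaction energy of -11.5 kcal/mol; with zero-point energy it stands at -10.9 kcal/mol: a correction of +0.6 kcal/mol. Every vibration keeps some energy even at absolute zero, its zero-point energy, and the correction is the change of that energy; as many molecules leave as entered, and what changes is how stiff the vibrations are. Over 17,607 computed steps of every class in which one molecule becomes another (up to 26 non-hydrogen atoms), the median correction is 0.0 kcal/mol, four in five from -0.9 kcal/mol to +1.9 kcal/mol; without a class to go by, the rule by the count of molecules gives the estimate: the electronic reaction energy itself, with a margin of 1.9 kcal/mol. In this one class 127 steps are counted: median correction +1.0 kcal/mol, four fifths of them between +0.6 kcal/mol and +1.6 kcal/mol; this step's own correction lies at the lower end of that range. On a further step of the class the estimate of the reaction energy with zero-point energy is its electronic reaction energy plus 1.0 kcal/mol, with a margin of 0.6 kcal/mol, that range's farthest reach from its median, which covers at least four in five of the counted steps; it is the correction's spread that the margin measures: how accurate the reaction energy is at this level is another matter; 0.6 kcal/mol on a median correction of 1.0 kcal/mol: more than half: what the class adds for a further step is the direction of the correction more than a number. Here the rule by the count of molecules leaves -11.5 kcal/mol as it stands, and the calculation gives -10.9 kcal/mol: a gap of 0.6 kcal/mol, inside that rule's margin of 1.9 kcal/mol. With the class known, -11.5 kcal/mol plus 1.0 kcal/mol comes to -10.5 kcal/mol, which leaves 0.4 kcal/mol to the computed -10.9 kcal/mol, inside the class's margin of 0.6 kcal/mol; on this step the class's rule is the closer of the two.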